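Which bonds have to be made and broken in `[BH3-:5][NH3+:4].C[C:1](c1c(F)c(F)c(F)c(F)c1F)=[O:9]>>[BH2:5][NH2:4].C[C@H:1](c1c(F)c(F)c(F)c(F)c1F)[OH:9]`, and how high is the barrier of this step?

The step drawn here, read from left to right, is a transfer of two hydrogens from an amine borane to a carbonyl group.

Two bonds have to be made, H4-O9 and H5-C1, and two have to be broken, H4-N4 and B5-H5. The amine borane `[BH3-:5][NH3+:4]` has just two heavy atoms, B5 and N4, bonded to each other. B5 carries three hydrogens, among them H5, and N4 carries three hydrogens, among them H4. As drawn, the structure has a formal negative charge on B5 and a formal positive charge on N4. The other molecule, `C[C:1](=[O:9])c1c(F)c(F)c(F)c(F)c1F`, is a ketone. Its carbonyl carbon C1 bears a methyl group and a pentafluorophenyl ring, and O9 is joined to C1 by a double bond. The six-membered ring carries a fluorine on each of its five remaining carbons. Neither C1 nor O9 bears a hydrogen in this ketone.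

In the step, H5 passes from B5 to C1 and H4 passes from N4 to O9. The two hydrogens leave two atoms that are bonded to each other and arrive at two atoms that are bonded to each other. C1-O9 drops to a single bond. The methyl group and the fluorinated ring keep all their bonds as drawn.

What is new in the secondary alcohol `C[C@@H:1]([OH:9])c1c(F)c(F)c(F)c(F)c1F` is the former H5 on C1 and the hydroxyl group made of O9 and the former H4, and C1 is drawn with a defined configuration. In `[BH2:5][NH2:4]`, B5 and N4 each bear two hydrogens and no formal charge.

Both barriers are electronic energies in the gas phase, counted from the complex of the two partners, on geometries from B3LYP-D3(BJ)/def2-SVP. From the separated molecules this step's barrier at B3LYP-D3(BJ)/def2-SVP reads -1.1 kcal/mol: the minus sign means that the saddle point lies below them; they first bind to a complex 13.9 kcal/mol below them, and from that complex the barriers here are counted. Keep basis-set superposition in mind: with a double-zeta basis, partners that sit close use each other's basis functions, so the complex and the saddle point both come out a few kcal/mol too low relative to the separated molecules. +1.5 kcal/mol: by so much this step's barrier moves from B3LYP-D3(BJ)/def2-SVP, 12.8 kcal/mol, to B3LYP-D3(BJ)/def2-TZVP, 14.3 kcal/mol. The 155 steps of its class computed alike show +1.4 kcal/mol in the median for that change, eight of ten between +0.7 kcal/mol and +1.9 kcal/mol: this step lies inside that span. In eight of ten or more of these steps the class's median, added to the barrier at B3LYP-D3(BJ)/def2-SVP, gave the barrier at B3LYP-D3(BJ)/def2-TZVP to within 0.7 kcal/mol: on a next step of the class computed alike allow for that much. On this step itself 12.8 kcal/mol with the median added gives 14.2 kcal/mol, 0.1 kcal/mol from the 14.3 kcal/mol at B3LYP-D3(BJ)/def2-TZVP: within that allowance; with nothing added the two barriers lie 1.5 kcal/mol apart; this step is one of the 155 steps counted.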